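`CC(C)(C)[C:4]1=[C:6](C(F)F)[C:9](=[O:8])[C:5](=[O:1])[O:3]1`

In this case the tert-butyl group sits on C4 and the difluoromethyl group on the neighbouring C6, and both carbons belong to the ring of the reactant in `CC(C)(C)[C:4]1=[C:6](C(F)F)[C:9](=[O:8])[C:5](=[O:1])[O:3]1>>CC(C)(C)[C:4]([C:6](C(F)F)=[C:9]=[O:8])=[O:3].[C-:5]#[O+:1]`. The drawn ring has five members: O3, C4, C6, C9 and C5, in that sequence, with C5 bonded back to O3. C4 and C6 share the one carbon-carbon double bond of the ring. C5 and C9 are adjacent carbonyl carbons, C5 bearing O1 and C9 bearing O8, and neither carries a carbon substituent outside the ring. Through O3, C5 is also the carbonyl carbon of a cyclic ester.

On the right of the arrow the ring is gone. C5 and O1 leave as carbon monoxide, drawn with a negative formal charge on carbon and a positive one on oxygen. The remaining atoms form an open chain: C4 bears the tert-butyl group and O3, now a ketone oxygen, and C6 bears the difluoromethyl group and is part of a ketene unit with C9 and O8.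

Two bonds break, O3-C5 and C5-C9; they are the two bonds that tie C5 to the rest of the ring. No pair of atoms that is unbonded on the left is bonded on the right. The other drawn changes are changes of bond order. O3-C4 rises to a double bond. C6-C4 drops to a single bond. C9-C6 rises to a double bond. C5-O1 rises to a triple bond. C9 and O8 are drawn with a double bond on both sides of the arrow, so C9 ends with two double bonds, one to C6 and one to O8. The bonds of the tert-butyl and difluoromethyl groups take no part in the change as drawn. A single saddle point joins the reactant end of this path to the two products.

No structure was relaxed in a solvent: each number there rests on single points at the gas-phase geometries and is set against the gas phase; energies are electronic, at B3LYP-D3(BJ)/def2-SVP, the barrier counted from the minimum at the reactant end of the path; 0.5 kcal/mol or less counts as about the same. The calculation gives a barrier of 34.4 kcal/mol in the gas phase for this step. For acetonitrile, the conductor-like model raises the barrier by 2.9 kcal/mol; SMD raises it by 4.3 kcal/mol. For toluene, the conductor-like model raises the barrier by 1.6 kcal/mol; SMD raises it by 2.8 kcal/mol. Acetonitrile leaves the barrier 1.3 kcal/mol above where toluene leaves it, both in the conductor-like model. Charges are IAO charges. The labelled atoms are the ring atoms O3, C4, C5, C6 and C9 of the reactant as drawn, with the carbonyl oxygens O1 and O8, and the bonds that change at them are O3-C5, C5-C9, O3-C4, C5-O1, C9-C6, C6-C4 and C9-O8. At the transition state the labelled atoms bear about as much charge, signs aside, as at the reactant end of the path. In every 100 steps computed alike whose labelled atoms bear about as much charge, signs aside, at the transition state, acetonitrile in the conductor-like model lowers the barrier in 51, raises it in 16 and leaves it about the same in 33: this step belongs to the 16 with the higher barrier; in SMD acetonitrile raises this step's barrier.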